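The bonds to be made and broken, in `O=c1o[cH:4][cH:9][cH:8][cH:5]1.COC(=O)[C:1](F)=[CH2:7]>>COC(=O)[C@@:1]1(F)[C@H:5]2C(=O)O[C@H:4]([CH:9]=[CH:8]2)[CH2:7]1`: C5-C1 and C4-C7 form, and the drawing shows none that breaks. Around the new bonds, C5-C8, C9-C4 and C1-C7 each drop to a single bond, and C8-C9 rises to a double bond.

As drawn, from left to right, this step is a Diels-Alder reaction of a 2-pyrone with an alkene.

What do the two partners bring to these bonds? In `O=c1o[cH:4][cH:9][cH:8][cH:5]1`, a six-membered ring, C4 is bonded to the ring oxygen and C5 to the ring carbonyl carbon. In `COC(=O)[C:1](F)=[CH2:7]`, C1 carries the fluorine and the ester group, and C7 is the methylene end. So the substituted carbon joins C5 and the methylene end joins C4. The ring oxygen and the carbonyl carbon stay in the product as a bridge between C4 and C5.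

Where does the calculation stand? The saddle point and the minima on both sides were optimised at B3LYP-D3(BJ)/def2-SVP, and every other level here is a single point on those geometries. The saddle point has the s-trans shape: the non-reacting carbonyl group on C1 has its oxygen on the side of its bond to C1 away from the double bond C1-C7.

How high is the saddle point, and what is the energy of the whole step? What follows is electronic energy at B3LYP-D3(BJ)/def2-SVP in the gas phase, with each barrier counted from the separated molecules, wherever nothing else is named. The calculation gives the step a 13.2 kcal/mol barrier at B3LYP-D3(BJ)/def2-SVP in the gas phase, in electronic energy, above the separated molecules. For the whole step there is a -25.1 kcal/mol reaction energy at B3LYP-D3(BJ)/def2-SVP in the gas phase, in electronic energy, between the separate, relaxed molecules of the two sides.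

How far do these numbers differ from level to level? Take M06-2X/def2-TZVP as the other functional. The step here carries an 18.5 kcal/mol barrier at M06-2X/def2-TZVP//B3LYP-D3(BJ)/def2-SVP in the gas phase, in electronic energy, above the separated molecules. Its two ends are joined by a -26.2 kcal/mol reaction energy at M06-2X/def2-TZVP//B3LYP-D3(BJ)/def2-SVP in the gas phase, in electronic energy, between the separate, relaxed molecules of the two sides. Set against B3LYP-D3(BJ)/def2-SVP, M06-2X/def2-TZVP//B3LYP-D3(BJ)/def2-SVP raises the barrier, counted from the separated molecules, by 5.3 kcal/mol; both barriers are in electronic energy in the gas phase.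

And what does ωB97X-D/6-311+G(d,p) give? This single point yields a 19.8 kcal/mol barrier at ωB97X-D/6-311+G(d,p)//B3LYP-D3(BJ)/def2-SVP in the gas phase, in electronic energy, above the separated molecules. For the two ends it yields a -28.4 kcal/mol reaction energy at ωB97X-D/6-311+G(d,p)//B3LYP-D3(BJ)/def2-SVP in the gas phase, in electronic energy, between the separate, relaxed molecules of the two sides. Set against B3LYP-D3(BJ)/def2-SVP, ωB97X-D/6-311+G(d,p)//B3LYP-D3(BJ)/def2-SVP raises the barrier, counted from the separated molecules, by 6.6 kcal/mol; both barriers are in electronic energy in the gas phase.

The last level has that same functional on another basis set: what does ωB97X-D/def2-TZVP give? The saddle point now stands at a 22.0 kcal/mol barrier at ωB97X-D/def2-TZVP//B3LYP-D3(BJ)/def2-SVP in the gas phase, in electronic energy, above the separated molecules. The two ends come with a -25.4 kcal/mol reaction energy at ωB97X-D/def2-TZVP//B3LYP-D3(BJ)/def2-SVP in the gas phase, in electronic energy, between the separate, relaxed molecules of the two sides. Set against B3LYP-D3(BJ)/def2-SVP, ωB97X-D/def2-TZVP//B3LYP-D3(BJ)/def2-SVP raises the barrier, counted from the separated molecules, by 8.8 kcal/mol; both barriers are in electronic energy in the gas phase.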